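Which bonds change in the step `N/[CH:1]=[C:9](\O)[C:3](=O)[CH2:5]O>>N[CH:1]1[C:3](=O)[C:9]1(O)[CH2:5]O`, and where does its barrier stand among the steps of its class? C5-C9 and C3-C1 have to be made, and C5-C3 has to be broken. A class means here the same pattern of bonds that form, break or change their order, between the same elements; its members are steps of two public data sets, computed anew.

The reactant `N/[CH:1]=[C:9](\O)[C:3](=O)[CH2:5]O` is an open chain of four carbons, running C1, C9, C3, C5, with a carbon-carbon double bond between C1 and C9. C1 carries the amino group and one hydrogen. C9, the other alkene carbon, carries a hydroxyl group and is joined to C3. C3 is a ketone carbon: it carries the carbonyl oxygen and stands between C9 and C5. C5 is a methylene end that carries a hydroxyl group of its own. The molecule is neutral and has no ring, and the product is an isomer of it, with every atom retained.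

C5-C3 breaks, so the methylene end is lost from the ketone carbon. C5-C9 forms, so that same methylene end, with its hydroxyl group, is now attached at C9. C3-C1 forms between the ketone carbon and the carbon that bears the amino group. C9-C1 drops to a single bond. At the saddle point the reacting atoms form a ring of four atoms.

What is new in the product `N[CH:1]1[C:3](=O)[C:9]1(O)[CH2:5]O` is a three-membered ring of C1, C3 and C9: C1 bears the amino group and one hydrogen, C3 the carbonyl oxygen, and C9 both the hydroxyl group and the hydroxymethyl group.

Geometries from B3LYP-D3(BJ)/def2-SVP; on them electronic energies in the gas phase, barriers from the minimum at the reactant end of the path. The barrier of this step: 98.2 kcal/mol at B3LYP/def2-SVP; 98.1 kcal/mol at B3LYP-D3(BJ)/def2-SVP; the move, -0.1 kcal/mol. The 256 steps of its class computed alike show -0.5 kcal/mol in the median for that change, eight of ten between -1.8 kcal/mol and +0.2 kcal/mol: this step lies inside that span. Between B3LYP/def2-SVP and B3LYP-D3(BJ)/def2-SVP the class's median move is small, -0.5 kcal/mol: on a next step of this class computed alike it is the allowance that counts: 1.3 kcal/mol around the barrier at B3LYP/def2-SVP with the median added, as in eight of ten or more of these steps. For this step the sum is 97.7 kcal/mol and the barrier at B3LYP-D3(BJ)/def2-SVP 98.1 kcal/mol: 0.4 kcal/mol apart, within the allowance; without the median added the miss is 0.1 kcal/mol; this step is itself among the 256 steps counted.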